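A: How high is the barrier of this step?

B: Begin with the drawing of the cobalt hydride alkene complex: `[CoH:4]<-1(<-[C-]#[O+])(<-[CH:5](=[CH2:6]1)c1onc(-c2ccc(cc2)OC)n1)(<-[C-:2]#[O+])<-[P:1](c1ccccc1)(c1ccccc1)c1ccccc1>>[Co:4]([CH2:6][CH2:5]c1nc(-c2ccc(cc2)OC)no1)(<-[P:1](c1ccccc1)(c1ccccc1)c1ccccc1)(<-[C-:2]#[O+])<-[C-]#[O+]`

A: What do the marks in it stand for?

B: Arrows mark ligand atoms that lend electrons to the metal, and arrows from neighbouring carbons stand for one side-on hold.

A: And what sits on the metal?

B: In the starting complex Co4 holds triphenylphosphine and two carbon monoxide ligands. H4 and the alkene C5-C6 complete the set, and C5 carries an oxadiazole ring with a methoxyphenyl group at its end.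

A: What happens to them in this step?

B: The step is a hydride shift from cobalt to the inner carbon of a bound alkene. C5-H4 forms while Co4-H4 and Co4-C5 turn into an agostic contact. Though it is not drawn, at the end H4 and C5 are still held by Co4, an agostic contact.

A: How are the partners arranged on the metal?

B: The alkene starts lined up with the bond from Co4 to H4. On Co4, P1 starts opposite H4, and at the end it still stands opposite H4.

A: And what stands behind the calculation?

B: The origin of the energies and structures is a neural network potential, OrbMol v2; OrbMol v2 aims to copy ωB97M-V/def2-TZVPD, and a small network trained at that level on like steps corrected geometries and energies alike. All three points were treated with paired spins, as a singlet. The earlier and later steps of the cycle were left out. One arrangement of the ligands was computed, and no other reactive group of the molecule was examined.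

A: What did the forecast say?

B: The forecaster was given the structures, the type of step, the method and a remark on the start, but no number. The forecaster saw a saturated, crowded metal and judged that insertion would leave an electron-deficient alkyl held through C6, perhaps eased by a weak agostic contact. It reasoned that the phosphine, a strong donor, made the hydride richer in electrons and its bond to the metal easier to bend, while the electron-poor oxadiazole ring held the alkene firmly and, it mistakenly thought, made C5 receptive to hydride, though such a ring makes the far carbon, C6, the electrophilic end. It also weighed the crowding at C5 and the lost conjugation between ring and alkene, and judged that these effects partly cancelled. With the alkene already aligned with the metal-hydrogen bond, it expected little reorganisation and a low barrier. It judged the new carbon-hydrogen bond strong, but reasoned that losing the hydride bond, the alkene hold and the ring conjugation, and opening a vacant site, left the step only mildly downhill. From such a step it expected an early, hydride-like saddle point, with the bond from Co4 to H4 stretched only a little and C5-H4 still long.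

A: Then how high is the barrier?

B: The measure is gas-phase electronic energy, from the starting minimum. This step has an activation barrier of 5.4 kcal/mol. One starting conformer lies behind the barrier. On the barrier the forecaster said 8.0 kcal/mol, which is 2.6 kcal/mol too high.

A: And the end against the start?

B: The second minimum sits 3.1 kcal/mol above the first. It leaves a barrier that comes to 2.3 kcal/mol for the way back. For the end minus the start the guess was -4.0 kcal/mol, 7.1 kcal/mol too low.

A: Where is the moving hydrogen at the saddle point?

B: C5-H4 is 1.58 Å at the saddle point and 1.23 Å in the product form. On C5-H4 at the saddle the forecaster offered 1.70 Å, which is 0.12 Å too long. At the transition state Co4-H4 reads 1.50 Å; it is 1.48 Å in the reactant form and 1.63 Å in the product form. On Co4-H4 at the saddle the forecaster gave 1.51 Å, which is 0.01 Å too long. The angle Co4-H4-C5 measures 86° in the transition state.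

A: What do the alkene carbons do?

B: Co4-C5 goes from 2.12 Å in the reactant form to 2.10 Å at the transition state and to 2.13 Å in the product form. Co4-C6 goes from 2.04 Å at the saddle point to 1.96 Å in the product form. C5-C6 measures 1.41 Å in the transition state, against 1.38 Å in the reactant form and 1.48 Å in the product form.

A: And the other ligands?

B: Co4-C2 is 1.76 Å in the reactant form, 1.79 Å at the saddle point and 1.82 Å in the product form. Co4-P1 goes from 2.19 Å through 2.16 Å in the transition structure to 2.14 Å.

A: How far can these energies be trusted?

B: One barrier of the step, forward or back, is near the error of the method. The electronic energies include no zero-point energy, and a hydrogen moves in this step. The drawing fixed which carbon ends on cobalt, and the calculation did not choose it.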